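Problem. Take the step `[H]/[N:8]=[C:7](/C)[CH:2](C)[O:5][CH3:6]>>C/[C:7]([NH2:8])=[CH:2]\C.[O:5]=[CH2:6]`. How high is the barrier above the reactant, and where does the transition state stand between the two sides? The answer is wanted in the following convention. The RGD1 data set gives the saddle point and the energies: electronic energies at B3LYP-D3/TZVP in the gas phase, each side as the set optimised it, each molecule on its own. Ours, on the set's geometries, are the bond orders (Wiberg, IAO basis) and the IAO charges, at B3LYP-D3(BJ)/def2-SVP. The set assigned the saddle point to this reaction with a trained classifier, and it reports no path followed from it at a DFT level.

Solution. What has to be known before any energy is asked for? The bonds. In the reactant, H6 sits on the methoxy carbon C6, C6 is bonded to O5, O5 to C2, C2 to C7, and C7 carries a double bond to N8. In the products, the former H6 sits on N8, and O5 and C6 belong to a separate molecule. So N8-H6 forms, while C6-H6 breaks and C2-O5 breaks. As drawn, C6-O5 rises to a double bond, C2-C7 rises to a double bond, and C7-N8 drops to a single bond.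

What shape does the saddle point take? The reacting atoms H6, C6, O5, C2, C7 and N8 form a ring of six atoms.

How do the three forming and breaking bonds stand there? The optimised structure has N8-H6 at 1.33 Å and C6-H6 at 1.35 Å and C2-O5 at 1.99 Å at the transition state. How far has the change in bond order come? In the calculation, the three forming and breaking bonds have made 52% of their change in bond order on average. Where does that place the transition state? By the computed bond orders, the saddle point is central.

How high is the climb? The calculation finds a 51.1 kcal/mol barrier above the reactant. What does the whole step cost? Computed for it is a 13.5 kcal/mol reaction energy. What stands against the back reaction? The same data give a reverse barrier above the separate products that comes to 37.6 kcal/mol.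

In short: a barrier of 51.1 kcal/mol above the reactant at B3LYP-D3/TZVP; a central transition state.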